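Let us start with the bonds that have to be made and broken, and you read them by their atom labels off this drawing: `CC[N:3]=[N+:6]=[N-:1].C[C:5](C(=O)C(F)(F)F)=[CH2:4]>>CC[N:3]1[N:6]=[N:1][CH2:4][C@:5]1(C)C(=O)C(F)(F)F`. As drawn, from left to right, this step is a 1,3-dipolar cycloaddition of an azide to an alkene. Which bonds are new on the product side? Two bonds form, N3-C5 and N1-C4. And which are gone? No pair of atoms comes apart here: N3-N6 drops to a single bond, and C5-C4 drops to a single bond.

Who are the partners? On the left you have ethyl azide, `CC[N:3]=[N+:6]=[N-:1]`: a chain of three nitrogens, with N3 carrying the ethyl group, N6 in the middle with the formal plus charge and N1 at the end with the formal minus charge. Beside it stands the alkene `[CH2:4]=[C:5](C)C(=O)C(F)(F)F`. What sits at its two reacting carbons? C4 is a methylene end. C5 carries a methyl group and a ketone carbonyl, and the carbonyl carbon in turn carries a trifluoromethyl group. On the right you have one molecule, `CC[N:3]1[N:6]=[N:1][CH2:4][C@:5]1(C)C(=O)C(F)(F)F`, and its ring has five atoms: N3, N6, N1, C4 and C5. Neither formal charge remains in the drawing. And C5, now bonded to N3, is a quaternary stereocentre, drawn with one configuration.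

For both reaction energies the reactant side's energy is taken off the product side's: a difference between the separate, relaxed molecules of the two sides; throughout this class two molecules become one; the level is B3LYP-D3(BJ)/def2-SVP in the gas phase, for geometries and harmonic frequencies too. This step has an electronic reaction energy of -24.2 kcal/mol; with zero-point energy it stands at -20.6 kcal/mol: a correction of +3.6 kcal/mol. Every vibration keeps some energy even at absolute zero, its zero-point energy; two molecules end as one, so free motion has turned into further vibrations, and the product side holds more zero-point energy. Taking every class together, over 22,029 computed steps in which two molecules become one, none larger than 28 non-hydrogen atoms, the median of the corrections is +4.5 kcal/mol and four in five fall between +3.4 kcal/mol and +5.6 kcal/mol; without a class to go by, the estimate is the electronic reaction energy plus 4.5 kcal/mol, give or take 1.1 kcal/mol. That margin comes from the classes counted, most of them cycloadditions, and holds less often outside them. The 636 steps counted for this class have their median correction at +4.0 kcal/mol, and four in five of the corrections lie between +3.6 kcal/mol and +4.5 kcal/mol; the step told here stands at the lower end of that range. With the class known, add 4.0 kcal/mol to a further step's electronic reaction energy to get the one with zero-point energy, with a margin of 0.5 kcal/mol, as far as that range reaches from the median; the two margins come from how far the corrections scatter; the error of the level itself is in neither. For this step the coarser estimate is -19.7 kcal/mol, the computed value -20.6 kcal/mol: 0.9 kcal/mol away, inside the coarser rule's margin of 1.1 kcal/mol. By the class's rule the estimate is -24.2 kcal/mol plus 4.0 kcal/mol, or -20.2 kcal/mol: a gap of 0.4 kcal/mol to the computed -20.6 kcal/mol, inside that rule's margin of 0.5 kcal/mol; here the class's rule comes nearer.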